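Let us put one molecule on the board, `c1ccc(/[CH:7]=[CH:5]\[CH2:1][O:8][CH:2]=[CH2:6])nc1`, and ask what it can do by two routes. Trace the chain from the pyridine ring: C7 carries the ring and has a double bond to C5, C5 is joined to C1, C1 to O8, O8 to C2, and C2 has a double bond to C6. C6 and C7 are the two ends of this chain, and they are the pair that can meet.

We write the boat path as `c1ccc(/[CH:7]=[CH:5]\[CH2:1][O:8][CH:2]=[CH2:6])nc1>>c1ccc([C@H:7]([CH2:6][CH:2]=[O:8])[CH:5]=[CH2:1])nc1`. The chair path starts from the same structure and uses the same labelled atoms. Both paths make and break the same bonds. C6-C7 forms and O8-C1 breaks. C2-O8 rises to a double bond, and so does C1-C5. C6-C2 drops to a single bond, and so does C5-C7. In the products, C7 bears the pyridine ring, C5 with its double bond to C1, and C6, which leads to the aldehyde carbon C2. The two product structures, `[CH2:1]=[CH:5][C@@H:7]([CH2:6][CH:2]=[O:8])c1ccccn1` and `[CH2:1]=[CH:5][C@H:7]([CH2:6][CH:2]=[O:8])c1ccccn1`, are mirror images, but the configuration drawn at C7 is arbitrary: each path gives both enantiomers.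

At the transition state the reacting atoms form a ring of six atoms, a boat on one path and a chair on the other. Our questions follow from that fork. How far has each bond come at each saddle point? Which has come further on each path, the bond that forms or the bond that breaks? How high is each barrier?

We need a measure for the bonds: the bond orders are of Wiberg's kind, in the IAO basis, at B3LYP-D3(BJ)/def2-SVP. Take the boat path, at the bond that breaks: O8-C1 has covered 65% of the way to its product bond order at the boat transition state. And the bond that forms? At the boat transition state, C6-C7 is less advanced than O8-C1.

Now the chair path, with the same two bonds in view. Here O8-C1 has covered 58% of the way to its product bond order at the chair transition state, and O8-C1 is further along than C6-C7 at the chair transition state. Where does each saddle point stand along its path? The transition state is central in both paths.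

For energies we keep one convention: the level is ωB97M-V/def2-TZVP//B3LYP-D3(BJ)/def2-SVP in the gas phase and the energies are given in electronic energy, unless something else is named; a barrier is counted from the reactant at its lowest located minimum. Both paths end at the same racemic product, and we begin there. What does the calculation find for the two reaction energies? The reaction energy in electronic energy between the separate, relaxed molecules of the two sides at ωB97M-V/def2-TZVP//B3LYP-D3(BJ)/def2-SVP in the gas phase on the boat path, -13.2 kcal/mol, and that on the chair path, -13.2 kcal/mol, are about the same.

Now the question we left open on the board: how high does each saddle point stand? From the boat path to the chair path the barrier in electronic energy above the reactant at its lowest located minimum at ωB97M-V/def2-TZVP//B3LYP-D3(BJ)/def2-SVP in the gas phase goes down by 5.7 kcal/mol, from 41.9 kcal/mol to 36.2 kcal/mol. On these numbers, the chair path is favoured over the boat path, of the paths computed.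

What distinguishes the two transition states? We begin with how evenly the bond changes run at each saddle point: the synchronicity at the chair transition state, 0.67, is larger than that at the boat transition state, 0.58. We set the remaining shares side by side: the two paths are about the same in the mean share of their change in bond order that the two forming and breaking bonds have made and the share of its change in bond order that C6-C7 has made, all at the transition state. We close with the barriers at the level of the geometries: the barrier in electronic energy above the reactant at its lowest located minimum at B3LYP-D3(BJ)/def2-SVP in the gas phase on the chair path, 30.1 kcal/mol, is lower than that on the boat path, 34.7 kcal/mol.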